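`COc1cccc(-[c:6]2[n:9][n:8](C3CC3)[c:1](=O)[o:7]2)c1`

Look first at what sits on the ring atoms. C6 carries the aryl ring with its methoxy group, and it is bonded to N9 and O7. N8 carries the cyclopropyl group and is bonded to N9 and C1. C1 carries the carbonyl oxygen and is bonded to O7 as well.

Here is the step as drawn: `COc1cccc(-[c:6]2[n:9][n:8](C3CC3)[c:1](=O)[o:7]2)c1>>COc1cccc([C:6]#[N+:9][N-:8]C2CC2)c1.O=[C:1]=[O:7]`. As drawn, from left to right, this step is a loss of carbon dioxide from a 1,3,4-oxadiazol-2(3H)-one to a nitrile imine.

Read the two sides against each other and you can see what must go: C6-O7 breaks and N8-C1 breaks. What stays joined? C6, N9 and N8 stay in a chain, with the aryl ring at one end and the cyclopropyl group at the other, and C1 leaves with its two oxygens.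

What would you make of this from the structures alone? Let us hear a forecaster who saw only those. The forecaster reasoned that delocalisation of the N8 lone pair into the carbonyl on C1 would stiffen N8-C1. It thought that C6-O7 would lack such reinforcement. It also argued that the lone pair of N9 could move toward C6 and reward stretching there. So C6-O7 should lengthen well ahead of N8-C1. The forecaster pictured both bonds giving way in one continuous descent from one saddle. The forecaster judged the step strongly endothermic in electronic energy, so the transition state should lie late. The forecaster reasoned that the aryl group would stabilise the developing nitrile imine and that this would place the barrier a little lower.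

Now follow the atoms along the path. Unless something else is named, an energy here is an electronic energy at B3LYP-D3(BJ)/def2-SVP in the gas phase and a barrier is counted from the minimum at the reactant end of the path. The bond orders are of Wiberg's kind, in the IAO basis.

Begin with C6-O7 and N8-C1. 2% of the way along the stretch of the path in which the bonds change, the electronic energy at B3LYP-D3(BJ)/def2-SVP in the gas phase lies 14.1 kcal/mol above the minimum at the reactant end of the path; C6-O7 measures 1.51 Å (bond order 0.95), N8-C1 measures 1.38 Å (1.11).

Now return to C6-O7 and N8-C1. 50% of the way along that stretch, the energy lies at 53.9 kcal/mol; C6-O7 measures 2.44 Å (bond order 0.13), N8-C1 measures 1.64 Å (0.65).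

The point at 50% of that stretch is not the path's end: its energy stands 13.1 kcal/mol above the minimum at the product end of the path. The calculation gives a 40.8 kcal/mol reaction energy at B3LYP-D3(BJ)/def2-SVP in the gas phase, in electronic energy, between the minima at the two ends of the path.

Where does the transition state lie? 52% of the stretch of the path in which the bonds change lies before the transition state. The blind forecast that the transition state would be late holds: the two breaking bonds have made 68% of their change in bond order at the transition state, on average: by that measure (under 40% early, over 60% late) it is late; where it lies on the way, in per cent of the stretch, is another measure.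

Do the two breaking bonds change together or one after the other? The blind forecast that C6-O7 would change before N8-C1 along the path holds: along the path N8-C1 lags behind C6-O7. C6-O7 is half changed at 26% of the stretch of the path in which the bonds change, and N8-C1 is half changed at 56% of that stretch.

Now the shape of the path. The blind forecast that the path would run in one stage holds: the path has a single stage.

How high is the climb? The path carries a barrier of 60.1 kcal/mol at ωB97M-V/def2-TZVP//B3LYP-D3(BJ)/def2-SVP in the gas phase, in electronic energy, above the minimum at the reactant end of the path. Beside it stands a barrier of 53.9 kcal/mol at B3LYP-D3(BJ)/def2-SVP in the gas phase, in electronic energy, above the minimum at the reactant end of the path. The blind forecast of 38.0 kcal/mol for the barrier in electronic energy above the minimum at the reactant end of the path at B3LYP-D3(BJ)/def2-SVP in the gas phase was 15.9 kcal/mol too low.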